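Look at the bonds that have to change in `CC[C:1]1=[CH:10][CH2:2][S:8](=O)(=O)[CH2:6][CH:9]=[C:7]1C>>CC/[C:1]([CH:10]=[CH2:2])=[C:7](\C)[CH:9]=[CH2:6].O=[S:8]=O`: C2-S8 and C6-S8 break, and no new bond is drawn. Both breaking bonds run to the one sulfur atom, S8, which leaves with its two oxygen atoms. The ring on the left has seven members, six carbons and a sulfur. C1 carries an ethyl group and C7 a methyl group. Now read the two sides against each other: C10-C1 and C7-C9 drop to a single bond, while C2-C10, C1-C7 and C9-C6 rise to a double bond. As drawn, from left to right, this step is a cheletropic loss of sulfur dioxide from a 2,7-dihydrothiepine 1,1-dioxide to a hexa-1,3,5-triene whose middle double bond is cis along the chain. In the triene that forms, the chain runs cis through the middle double bond, so the two other groups on that bond, one of them a methyl group, stand cis to each other; whether the bond is labelled E or Z depends only on the priority ranks of its groups.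

So what is open? How high is the pass over to the products? Where do you start counting it? What happens to the number when you change the method? Does a surrounding medium move it? And where does the step end up?

Take the height of the pass. The level here is ωB97M-V/def2-TZVP//B3LYP-D3(BJ)/def2-SVP in the gas phase and the kind of energy electronic energy, save where another is named; a barrier is measured from the reactant at its lowest located minimum. For this ring the saddle point stands at a 40.8 kcal/mol barrier above the reactant at its lowest located minimum, in electronic energy at ωB97M-V/def2-TZVP//B3LYP-D3(BJ)/def2-SVP in the gas phase.

Where else can you start the count? The path has a minimum of its own at its reactant end, and from that point you find a 39.2 kcal/mol barrier above the minimum at the reactant end of the path, in electronic energy at ωB97M-V/def2-TZVP//B3LYP-D3(BJ)/def2-SVP in the gas phase.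

Now keep the geometries fixed and swap the level. What does that do to the number? On the geometries optimised at B3LYP-D3(BJ)/def2-SVP, the saddle point's and those of the minima on both sides, the barrier in electronic energy above the reactant at its lowest located minimum in the gas phase comes to 23.7 kcal/mol at B3LYP-D3(BJ)/def2-SVP, 26.1 kcal/mol at B3LYP-D3(BJ)/6-31G(d), 35.2 kcal/mol at ωB97X-D/6-311+G(d,p) and 40.8 kcal/mol at ωB97M-V/def2-TZVP. What do you measure the shifts against? You use the level of the geometries themselves. Going from B3LYP-D3(BJ)/def2-SVP to B3LYP-D3(BJ)/6-31G(d)//B3LYP-D3(BJ)/def2-SVP, in electronic energy in the gas phase, raises the barrier, counted from the reactant at its lowest located minimum, by 2.4 kcal/mol. Next to it stands the second comparison: going from B3LYP-D3(BJ)/def2-SVP to ωB97X-D/6-311+G(d,p)//B3LYP-D3(BJ)/def2-SVP, in electronic energy in the gas phase, raises the barrier, counted from the reactant at its lowest located minimum, by 11.5 kcal/mol.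

And the medium around the molecule? Start with acetonitrile, where at B3LYP-D3(BJ)/def2-SVP, in electronic energy, a conductor-like polarizable continuum model of acetonitrile in place of the gas phase raises the barrier, counted from the reactant at its lowest located minimum, by 1.1 kcal/mol. Its second model tells you that at B3LYP-D3(BJ)/def2-SVP, in electronic energy, the SMD (solvation model based on density) continuum model of acetonitrile in place of the gas phase moves the barrier, counted from the reactant at its lowest located minimum, by 1.0 kcal/mol, which counts as about the same. Toluene comes next, and here at B3LYP-D3(BJ)/def2-SVP, in electronic energy, a conductor-like polarizable continuum model of toluene in place of the gas phase moves the barrier, counted from the reactant at its lowest located minimum, by 0.7 kcal/mol, which counts as about the same. Its second model tells you that at B3LYP-D3(BJ)/def2-SVP, in electronic energy, the SMD (solvation model based on density) continuum model of toluene in place of the gas phase moves the barrier, counted from the reactant at its lowest located minimum, by 0.3 kcal/mol, which counts as about the same.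

Where does the step lead?

The step has a reaction energy between the minima at the two ends of the path, in electronic energy at ωB97M-V/def2-TZVP//B3LYP-D3(BJ)/def2-SVP in the gas phase that comes to 24.6 kcal/mol. It has a reaction energy between the minima at the two ends of the path, in electronic energy at B3LYP-D3(BJ)/def2-SVP in the gas phase that comes to 14.9 kcal/mol.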